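`CO[C:4]1=[CH:6][C@@H:9]2[CH:5]=[C:1](c3ccccc3)[C@H:10]1[C:8](=O)[O:7]2`

A: One group differs between these two structures: the substituent on C4, methoxy in `CO[C:4]1=[CH:6][C@@H:9]2[CH:5]=[C:1](c3ccccc3)[C@H:10]1[C:8](=O)[O:7]2` and trifluoromethyl in `O=[C:8]1[C@H:10]2[C:1](c3ccccc3)=[CH:5][C@@H:9]([O:7]1)[CH:6]=[C:4]2C(F)(F)F`.

B: And the rest of the skeleton is identical? What do both molecules do?

A: Identical, phenyl group on C1 included. Each one loses its bridge, made of C8, the carbonyl oxygen and O7, as carbon dioxide. For the methoxy member that reads `CO[C:4]1=[CH:6][C@@H:9]2[CH:5]=[C:1](c3ccccc3)[C@H:10]1[C:8](=O)[O:7]2>>O=[C:8]=[O:7].CO[c:4]1[cH:10][c:1](-c2ccccc2)[cH:5][cH:9][cH:6]1`. C10-C8 and C9-O7 break. C1-C5 and C4-C6 are the two double bonds of the reactant as drawn. The carbon ring has six atoms and ends as a benzene ring, carrying the phenyl group and the varied group.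

B: Where does the varied group sit relative to the two breaking bonds?

A: C4 lies on neither of them. It is bonded to C10, the carbon that gives up C8, and to C6, which in turn is bonded to C9, the carbon that gives up O7. The group stands next to C10, then, with C6 between it and C9.

B: That leaves two open questions. How high is the barrier in each member, and does the swap touch both breaking bonds alike?

A: Take the barrier. Unless something else is named, an energy here is an electronic energy at ωB97M-V/def2-TZVP on geometries from B3LYP-D3(BJ)/def2-SVP in the gas phase, and a barrier is counted from the reactant at its lowest located minimum. For this pair, from the trifluoromethyl member to the methoxy member the barrier in electronic energy above the reactant at its lowest located minimum at ωB97M-V/def2-TZVP//B3LYP-D3(BJ)/def2-SVP in the gas phase goes down by 3.0 kcal/mol, from 19.2 kcal/mol to 16.2 kcal/mol.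

B: Now the two transition states, one bond at a time, and by bond order is meant the Wiberg bond order in the IAO basis, at B3LYP-D3(BJ)/def2-SVP. C10 is the neighbour of C4. How far has C10-C8 come in each member?

A: C10-C8 stands at 20% of its change in bond order at the transition state of the methoxy member, and C10-C8 stands at 25% of its change in bond order at the transition state of the trifluoromethyl member.

B: And C9-O7, with C6 between it and the group? What about the mean of the two breaking bonds?

A: The two members are about the same in the mean share of their change in bond order that the two breaking bonds have made and the share of its change in bond order that C9-O7 has made, all at the transition state.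

B: Within each member, which breaking bond has come further?

A: At the transition state of the methoxy member, C10-C8 is less advanced than C9-O7, and at the transition state of the trifluoromethyl member, C9-O7 is further along than C10-C8.

B: Where on the path do the two saddle points lie?

A: The transition state is early in both members.

B: How evenly do the two bonds change?

A: The synchronicity at the transition state of the methoxy member, 0.57, is smaller than that at the transition state of the trifluoromethyl member, 0.67.

B: And where does the step end, once carbon dioxide has left?

A: The reaction energy in electronic energy between the separate, relaxed molecules of the two sides at ωB97M-V/def2-TZVP//B3LYP-D3(BJ)/def2-SVP in the gas phase for the methoxy member, -40.7 kcal/mol, is higher than that for the trifluoromethyl member, -43.6 kcal/mol.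

B: One last probe: what do the barriers look like at the level of the geometries themselves?

A: The barrier in electronic energy above the reactant at its lowest located minimum at B3LYP-D3(BJ)/def2-SVP in the gas phase for the methoxy member, 11.5 kcal/mol, is lower than that for the trifluoromethyl member, 14.0 kcal/mol.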